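Let us put both partners on the board and read them as drawn. The nitrile oxide is `CC[C:2]#[N+:4][O-:7]`: an ethyl group sits on C2, C2 is triply bonded to N4, and N4 carries the formal positive charge while O7 carries the negative one. The alkene is `CS[CH:8]=[CH2:5]`: C8 bears the methylthio group and one hydrogen, and C5 is a plain methylene end. The product is `CC[C:2]1=[N:4][O:7][C@@H:8](SC)[CH2:5]1`, a ring of five atoms in which sulfur and the ring oxygen share one carbon.

We compare the two sides, bond by bond. C2-C5 forms, and O7-C8 forms. C2-N4 drops to a double bond, and C5-C8 drops to a single bond. The formal charges on N4 and O7 are gone in the product. The five reacting atoms, C2, N4, O7, C8 and C5, make up the ring at the transition state.

That leaves us with questions that the drawing cannot settle. Where on the way from the partners to the ring does the transition state lie? How high is it? And do the two new bonds close together or one after the other?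

Before we walk the path we fix our words and our yardstick. For everything that follows, by bond order is meant the Wiberg bond order in the IAO basis, by charge the IAO charge. As for the energies, energies are given in electronic energy at B3LYP-D3(BJ)/def2-SVP in the gas phase, unless something else is named, and a barrier is counted from the complex of the two partners.

We start at the reactant end and look at the two gaps, the one between C2 and the methylene carbon C5 and the one between O7 and the sulfur-bearing carbon C8. In the calculation, 1% into the stretch of the path in which the bonds change, the electronic energy at B3LYP-D3(BJ)/def2-SVP in the gas phase stands at 10.0 kcal/mol above the complex of the two partners; C2-C5 is 2.55 Å long (bond order 0.06), O7-C8 is 2.76 Å long (0.04).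

Next we keep our eyes on the same two gaps and move on to the top of the energy profile, where we want the same quantities again. There, 28% into that stretch the energy stands at 15.4 kcal/mol; C2-C5 is 2.16 Å long (bond order 0.32), O7-C8 is 2.53 Å long (0.17).

That point is the saddle point itself, and judged by how far the bond changes have come, the transition state is early.

Now the height. The climb along this path comes out as a 15.4 kcal/mol barrier in electronic energy above the complex of the two partners at B3LYP-D3(BJ)/def2-SVP in the gas phase. On the same geometries, the second computed value is a 17.9 kcal/mol barrier in electronic energy above the complex of the two partners at ωB97M-V/def2-TZVP//B3LYP-D3(BJ)/def2-SVP in the gas phase.

One question is still open on the board, the one on the sequence of the two closures. We ask where each new bond passes the midpoint of its own change. For the carbon-carbon closure, C2-C5 reaches half of its change at 38% of the stretch of the path in which the bonds change. For the oxygen end, O7-C8 reaches half of its change at 61% of that stretch. As for the shape of the whole event, along the path the bonds change in one stage. On the sequence, along the path C2-C5 changes before O7-C8.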